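Take nothing on trust beyond the drawing: `CCC[C:1]#[N+:8][N-:9]C.[CH2:7]=[O:2]>>CCC[C:1]1=[N:8][N:9](C)[CH2:7][O:2]1`. C1 bears a propyl chain and is joined to N8 by a triple bond as drawn. N8 carries a formal positive charge, and N9, which bears a methyl group, a formal negative charge. On the other side, O2 is doubly bonded to C7, and C7 carries two hydrogens. As drawn, from left to right, this step is a 1,3-dipolar cycloaddition of a nitrile imine to a carbonyl group. Partner A is `CCC[C:1]#[N+:8][N-:9]C`, which bears C1, N8 and N9, and partner B is `[CH2:7]=[O:2]`, which bears O2 and C7.

What must change? The bonds C1-O2 and N9-C7 form, and a five-membered ring closes. O2-C7 drops to a single bond, C1-N8 ends as a double bond, and the formal charges are gone from the product. That list says nothing about the route, which leaves several things to establish.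

Does anything stop partway between the two ends? The path runs in one stage. At the transition state the reacting atoms form a ring of five. How long are the new contacts there? The optimised structure has C1-O2 at 2.27 Å and N9-C7 at 2.08 Å at the transition state. For scale, the closed ring carries C1-O2 at 1.38 Å at the product end of the path and N9-C7 at 1.46 Å.

Distance is one measure, and a second needs defining. By bond order is meant the Wiberg bond order in the IAO basis, by charge the IAO charge, at B3LYP-D3(BJ)/def2-SVP. What do the new bonds look like by this measure? The bond order of N9-C7 at the transition state, 0.36, is larger than that of C1-O2, 0.17. C1-O2 has made 16% of its change in bond order at the transition state, and N9-C7 has made 31% of its change in bond order. On average the two forming bonds stand at 24% of their change in bond order, with a synchronicity of 0.67 at the transition state. And the bonds that must weaken? The saddle point has C1-N8 with a bond order of 2.21 at the transition state and O2-C7 with a bond order of 1.63. Where between the two ends does that place it? This is an early transition state.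

Which partner supplies electrons on the way there? Partner A has given up 0.22 e of charge at the transition state, and partner B has taken up 0.22 e of charge at the transition state.

Only the energies remain to be asked for. The level is ωB97M-V/def2-TZVP//B3LYP-D3(BJ)/def2-SVP in the gas phase, the energies are given in free energy (harmonic, 1 atm) and a barrier is counted from the complex of the two partners, unless something else is named. How high is the climb? The calculation finds a barrier of 6.7 kcal/mol above the complex of the two partners, in free energy (harmonic, 1 atm) at ωB97M-V/def2-TZVP//B3LYP-D3(BJ)/def2-SVP in the gas phase. And where does the step end? The path closes with a reaction energy that comes to -51.1 kcal/mol between the minima at the two ends of the path, in free energy (harmonic, 1 atm) at ωB97M-V/def2-TZVP//B3LYP-D3(BJ)/def2-SVP in the gas phase.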